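What can be trusted here before any number is brought in? Start with the drawing: `C/[C:9](C(=O)C(F)(F)F)=[S+:2]\[O-:3].C[C:1]#[C:7]CO>>C[C@:9]1(C(=O)C(F)(F)F)[S:2][O:3][C:1](C)=[C:7]1CO`. On the left, C9 carries a methyl group and a carbonyl group that bears a trifluoromethyl group. C9 is double-bonded to S2, which has a formal positive charge and is bonded to O3, which has a formal negative charge. In the other reactant, a methyl group sits on C1 and a hydroxymethyl group sits on C7. Two bonds form: C9-C7 and O3-C1. C9-S2 drops to a single bond. The triple bond C7-C1 of the left side is a double bond on the right. The product ring, as drawn, has five atoms: C9, S2, O3, C1 and C7.

As drawn, from left to right, this step is a 1,3-dipolar cycloaddition of a sulfine (a thiocarbonyl oxide) to an alkyne. This sulfine has two forms, and this step starts from the one with the larger group on carbon across from the oxygen; its barrier and reaction energy count from that form alone.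

At the saddle point the reacting atoms form a ring of five atoms, and the shape is s-cis: the non-reacting carbonyl group on C9 has its oxygen on the same side of its bond to C9 as the double bond C9-S2. That saddle point and the minima on both sides were optimised at B3LYP-D3(BJ)/def2-SVP in the gas phase. What has to be known now? How high is the barrier, and how far does that number differ when the same structures are taken to other levels? Does the reaction energy differ from level to level as well?

A number means little until its basis is plain: unless the sentence names something else, read every energy as electronic energy at B3LYP-D3(BJ)/def2-SVP in the gas phase and every barrier as measured from the separated molecules. Two other levels enter as single points on those structures. What does the first of them do to the barrier? With B3LYP-D3(BJ)/def2-SVP as the reference, B3LYP/6-31G(d)//B3LYP-D3(BJ)/def2-SVP gives a barrier, counted from the separated molecules, that is 9.5 kcal/mol higher, in electronic energy in the gas phase. And the second? With B3LYP-D3(BJ)/def2-SVP as the reference, M06-2X/6-311+G(d,p)//B3LYP-D3(BJ)/def2-SVP gives a barrier, counted from the separated molecules, that is 4.9 kcal/mol higher, in electronic energy in the gas phase.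

Now the barriers themselves. Keeping the structures of the saddle point and of the minima on both sides as B3LYP-D3(BJ)/def2-SVP gave them, the barrier in electronic energy above the separated molecules in the gas phase is 13.4 kcal/mol at B3LYP-D3(BJ)/def2-SVP, 22.9 kcal/mol at B3LYP/6-31G(d) and 18.3 kcal/mol at M06-2X/6-311+G(d,p).

One question remains open: where does the product lie against the separate reactants? The calculation arrives at a reaction energy of -64.4 kcal/mol at B3LYP-D3(BJ)/def2-SVP in the gas phase, in electronic energy, between the separate, relaxed molecules of the two sides. Next comes a reaction energy of -52.2 kcal/mol at B3LYP/6-31G(d)//B3LYP-D3(BJ)/def2-SVP in the gas phase, in electronic energy, between the separate, relaxed molecules of the two sides. The remaining value is a reaction energy of -64.2 kcal/mol at M06-2X/6-311+G(d,p)//B3LYP-D3(BJ)/def2-SVP in the gas phase, in electronic energy, between the separate, relaxed molecules of the two sides. Outside that comparison, ωB97M-V/def2-TZVP, which benchmarks usually find more accurate, gives this step a barrier of 23.7 kcal/mol and a reaction energy of -54.7 kcal/mol on the same geometries.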